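Student: When this diazo ester meets this alkyne, which atoms bond to which, and how high is each barrier?

Tutor: Start with the drawings and look at what sits on each reacting atom. The diazo ester `COC(=O)[C:6](C)=[N+:4]=[N-:2]` carries a methyl group and an ester group on C6, and C6 is joined through N4 to the terminal nitrogen N2. The alkyne `COC(=O)C[C:8]#[C:5]C` has two different ends: C5 bears a methyl group, and C8 bears a methylene group that leads to a second ester.

Two bonds form on each path, and the alkyne can meet the dipole in two orientations. On path 1, C6-C5 forms and N2-C8 forms, as drawn here: `COC(=O)[C:6](C)=[N+:4]=[N-:2].COC(=O)C[C:8]#[C:5]C>>COC(=O)C[C:8]1=[C:5](C)[C@:6](C)(C(=O)OC)[N:4]=[N:2]1`. On path 2, C6-C8 forms and N2-C5 forms, as drawn here: `COC(=O)[C:6](C)=[N+:4]=[N-:2].COC(=O)C[C:8]#[C:5]C>>COC(=O)C[C:8]1=[C:5](C)[N:2]=[N:4][C@:6]1(C)C(=O)OC`. Each product is a ring of five atoms, and C6 keeps its methyl and ester groups there. In the path 1 product, C5 stands next to C6 and C8 stands on N2. In the path 2 product, C8 stands next to C6 and C5 stands on N2.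

What could one say from the structures alone? The forecaster reasoned that the two alkyne ends would differ only slightly. It reasoned that C6 would be the nucleophilic end of the dipole and N2 the electrophilic end. It thought that the ester on the methylene arm would polarize the triple bond weakly. It judged that C5 would then carry the larger coefficient in the accepting orbital. It inferred that C8 would be the better site for N2. It argued that joining C6 to C5 would keep the methylene ester arm away from the new quaternary centre. The forecaster expected that path 1 would have the lower barrier. It expected that the two transition states would lie close in energy.

Energies are given in electronic energy at ωB97M-V/def2-TZVP//B3LYP-D3(BJ)/def2-SVP in the gas phase and a barrier is counted from the separated molecules, unless something else is named. The blind forecast that path 1 would have the lower barrier does not hold: the barrier in electronic energy above the separated molecules at ωB97M-V/def2-TZVP//B3LYP-D3(BJ)/def2-SVP in the gas phase on path 2, 16.2 kcal/mol, is lower than that on path 1, 18.9 kcal/mol. On the size of the gap, the blind forecast of 1.5 kcal/mol for the gap by which path 1 would lie below the other, both barriers taken in electronic energy above the separated molecules at ωB97M-V/def2-TZVP//B3LYP-D3(BJ)/def2-SVP in the gas phase, came out 4.2 kcal/mol too large.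

Now follow each path up to its transition state. In each, the reacting atoms form a ring of five atoms, and the carbonyl group on C6 is s-trans. By bond order is meant the Wiberg bond order in the IAO basis, by charge the IAO charge, at B3LYP-D3(BJ)/def2-SVP. Look at the new bonds: C6-C5 stands at 28% of its change in bond order at the transition state of path 1, and N2-C8 stands at 29% of its change in bond order. Across the fork, C6-C8 stands at 29% of its change in bond order at the transition state of path 2, and N2-C5 stands at 28% of its change in bond order. Read those figures as a position on the path: the transition state is early in both paths.

Charges are worth a glance too. The alkyne carbons hold -0.05 e on C5 at the transition state of path 1 and -0.07 e on C8. Across the fork, the pair holds -0.08 e on C8 at the transition state of path 2 and -0.04 e on C5. As for the ends of the dipole, the two paths are about the same in the charge on C6 and the charge on N2, all at the transition state.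

Now set the two barriers side by side: the barrier in electronic energy above the separated molecules at ωB97M-V/def2-TZVP//B3LYP-D3(BJ)/def2-SVP in the gas phase of path 1 lies 2.7 kcal/mol above that of path 2, and path 2 is favoured over path 1, of the paths computed. Turning to the products, the reaction energy in electronic energy between the separate, relaxed molecules of the two sides at ωB97M-V/def2-TZVP//B3LYP-D3(BJ)/def2-SVP in the gas phase on path 2, -52.4 kcal/mol, is lower than that on path 1, -51.1 kcal/mol. One further pair of barriers remains for you to compare with those above: the barrier in electronic energy above the separated molecules at B3LYP-D3(BJ)/def2-SVP in the gas phase on path 1, 13.8 kcal/mol, is higher than that on path 2, 11.0 kcal/mol.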